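`CO/[CH:9]=[CH:5]/[CH:2]=[CH2:7].FC(F)[CH:4]=[O:8]`

A methoxy group sits on C9, one end of the chain C9, C5, C2, C7, and the other end, C7, is a methylene end; a difluoromethyl group sits on C4, the aldehyde carbon, which carries O8. The reaction as drawn is `CO/[CH:9]=[CH:5]/[CH:2]=[CH2:7].FC(F)[CH:4]=[O:8]>>CO[C@@H:9]1[CH:5]=[CH:2][CH2:7][O:8][C@@H:4]1C(F)F`. As drawn, from left to right, this step is a hetero-Diels-Alder reaction of a diene with a heterodienophile. C9-C4 forms and C7-O8 forms, so a six-membered ring closes. C4-O8 drops to a single bond, C9-C5 and C2-C7 drop to single bonds, and C5-C2 rises to a double bond.

From the structures one would expect the methoxy group on C9 to raise the diene's filled frontier orbital. The difluoromethyl group should lower the empty orbital of the carbonyl. The forecaster reasoned that these orbitals would match up and that the pair should react much more easily than unactivated all-carbon partners. It reasoned that a barrier would remain since no catalyst would be present and the carbonyl would still have to give up its pi bond. The forecaster reasoned that two pi bonds would be traded for two sigma bonds and that a ring would form. It expected the strong carbonyl pi bond and the lost conjugation of the diene to cost something. It concluded that the step should still release energy clearly.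

Here the level is ωB97M-V/def2-TZVP//B3LYP-D3(BJ)/def2-SVP in the gas phase, energies are told in electronic energy and a barrier is measured from the separated molecules, save where something else is named. The transition state is endo, with the reacting atoms in a ring of six. For this saddle point the calculation gives a 24.3 kcal/mol barrier above the separated molecules, in electronic energy at ωB97M-V/def2-TZVP//B3LYP-D3(BJ)/def2-SVP in the gas phase. Concerning the height of the climb, the blind forecast of 22.0 kcal/mol for the barrier in electronic energy above the separated molecules at ωB97M-V/def2-TZVP//B3LYP-D3(BJ)/def2-SVP in the gas phase proved 2.3 kcal/mol too low.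

Zero-point energy brings a 26.5 kcal/mol barrier above the separated molecules, in electronic energy with zero-point energy at ωB97M-V/def2-TZVP//B3LYP-D3(BJ)/def2-SVP in the gas phase. The barrier, counted from the separated molecules, rises by 2.2 kcal/mol when electronic energy with zero-point energy takes the place of electronic energy at B3LYP-D3(BJ)/def2-SVP in the gas phase. The enthalpy of activation is the difference in enthalpy between the saddle point and the separated molecules, with zero-point energy, thermal energy and the pressure-volume term included. Next comes a 25.3 kcal/mol barrier above the separated molecules, in enthalpy at ωB97M-V/def2-TZVP//B3LYP-D3(BJ)/def2-SVP in the gas phase. The barrier, counted from the separated molecules, moves by 1.0 kcal/mol when enthalpy takes the place of electronic energy at B3LYP-D3(BJ)/def2-SVP in the gas phase: the two values count as about the same. The step to free energy yields a 40.5 kcal/mol barrier above the separated molecules, in free energy (harmonic, 1 atm) at ωB97M-V/def2-TZVP//B3LYP-D3(BJ)/def2-SVP in the gas phase. The barrier, counted from the separated molecules, rises by 16.2 kcal/mol when free energy (harmonic, 1 atm) takes the place of electronic energy at B3LYP-D3(BJ)/def2-SVP in the gas phase. Treating the low modes after Grimme yields a 40.8 kcal/mol barrier above the separated molecules, in free energy (low modes after Grimme, 1 atm) at ωB97M-V/def2-TZVP//B3LYP-D3(BJ)/def2-SVP in the gas phase. Changing the standard state brings a 38.6 kcal/mol barrier above the separated molecules, in free energy (harmonic, 1 M) at ωB97M-V/def2-TZVP//B3LYP-D3(BJ)/def2-SVP in the gas phase, and with the low modes so treated, a 38.9 kcal/mol barrier above the separated molecules, in free energy (low modes after Grimme, 1 M) at ωB97M-V/def2-TZVP//B3LYP-D3(BJ)/def2-SVP in the gas phase.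

Across the levels, the barrier in electronic energy above the separated molecules in the gas phase, always with the saddle point and the minima on both sides as optimised at B3LYP-D3(BJ)/def2-SVP, comes to 16.7 kcal/mol at B3LYP-D3(BJ)/def2-SVP, 16.0 kcal/mol at B3LYP-D3(BJ)/6-31G(d), 21.4 kcal/mol at M06-2X/6-311+G(d,p), 15.0 kcal/mol at PBE0-D3(BJ)/def2-SVP and 24.3 kcal/mol at ωB97M-V/def2-TZVP. Set against the geometry's own level, from B3LYP-D3(BJ)/def2-SVP to B3LYP-D3(BJ)/6-31G(d)//B3LYP-D3(BJ)/def2-SVP the barrier, counted from the separated molecules, moves by 0.7 kcal/mol: the two values count as about the same; both barriers are in electronic energy in the gas phase. In the same comparison, from B3LYP-D3(BJ)/def2-SVP to M06-2X/6-311+G(d,p)//B3LYP-D3(BJ)/def2-SVP the barrier, counted from the separated molecules, rises by 4.7 kcal/mol; both barriers are in electronic energy in the gas phase. From B3LYP-D3(BJ)/def2-SVP to PBE0-D3(BJ)/def2-SVP//B3LYP-D3(BJ)/def2-SVP the barrier, counted from the separated molecules, falls by 1.7 kcal/mol; both barriers are in electronic energy in the gas phase.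

The step leads to the ring `CO[C@@H]1C=CCO[C@@H]1C(F)F`. The path closes with a reaction energy of -20.6 kcal/mol between the minima at the two ends of the path, in electronic energy at ωB97M-V/def2-TZVP//B3LYP-D3(BJ)/def2-SVP in the gas phase. The geometry's own level yields a reaction energy of -18.2 kcal/mol between the minima at the two ends of the path, in electronic energy at B3LYP-D3(BJ)/def2-SVP in the gas phase. The separate molecules show a reaction energy of -27.8 kcal/mol between the separate, relaxed molecules of the two sides, in electronic energy at ωB97M-V/def2-TZVP//B3LYP-D3(BJ)/def2-SVP in the gas phase. The blind forecast of -20.0 kcal/mol for the reaction energy in electronic energy between the separate, relaxed molecules of the two sides at ωB97M-V/def2-TZVP//B3LYP-D3(BJ)/def2-SVP in the gas phase proved 7.8 kcal/mol too high.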